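`C[c:5]1[n:3][n:8][n:4](-c2cccc(-c3ccc(Br)cc3)c2)[n:2]1`

Bonds to keep an eye on, C5-N3 and N4-N8, in the step as drawn: `C[c:5]1[n:3][n:8][n:4](-c2cccc(-c3ccc(Br)cc3)c2)[n:2]1>>C[C:5]#[N+:2][N-:4]c1cccc(-c2ccc(Br)cc2)c1.[N:3]#[N:8]`. As drawn, from left to right, this step is a loss of dinitrogen from a 2-substituted tetrazole to a nitrile imine.

The reactant's ring has five members, one carbon and four nitrogens. Walking round it from the carbon gives C5, N3, N8, N4, N2 and back to C5. C5 carries a methyl group. N4 carries an aryl group: a phenyl ring whose meta position holds a second phenyl ring, with a bromine para to the link between the two rings. N3, N8 and N2 carry no substituent, and the reactant as drawn has no formal charges.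

On the product side, C5-N3 and N4-N8 are gone. These are the two ring bonds on either side of the N3-N8 pair, and that pair stands alone as the second product, dinitrogen, a neutral molecule with a triple bond between N3 and N8.

The other product is an open chain with no ring among its reacting atoms. It runs from the methyl carbon to C5, then N2, then N4, and on to the aryl group. C5 now has only two neighbours, the methyl carbon and N2, and the bond C5-N2 is drawn triple. N4 has two neighbours as well, N2 and the aryl carbon. The formal charges are plus on N2 and minus on N4, which leaves this molecule neutral overall. No pair of atoms on the product side is bonded that was unbonded in the ring: the step as drawn has two bonds breaking and none forming between new partners.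

A reaction energy is the difference between the separate, relaxed molecules of the two sides; the comparison is of electronic energies in the gas phase; one set of geometries, optimised at B3LYP-D3(BJ)/def2-SVP, serves both levels. This step's reaction energy reads 21.4 kcal/mol at B3LYP-D3(BJ)/def2-SVP and 14.9 kcal/mol at B3LYP-D3(BJ)/def2-TZVP: the reaction energy shifts by -6.5 kcal/mol. Among the 274 steps counted for this class, the shift has a median of -7.1 kcal/mol, eight of ten from -7.6 kcal/mol to -6.4 kcal/mol; this step, one of those counted, lies inside that span. As to a further step of the class, take 7.1 kcal/mol off its reaction energy at B3LYP-D3(BJ)/def2-SVP to estimate the one at B3LYP-D3(BJ)/def2-TZVP; 0.7 kcal/mol is the margin, that span's farthest reach from its median; the margin is on the shift between the two levels alone, not on how accurate either level is. Applied to this step, the rule turns 21.4 kcal/mol into 14.3 kcal/mol (less 7.1 kcal/mol), against 14.9 kcal/mol at B3LYP-D3(BJ)/def2-TZVP, a gap of 0.6 kcal/mol, inside the margin.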